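What lay before the forecaster was the drawing of a single step, the bonds that change in it, the level, the medium and the question asked; no number from the calculation lay before it. The drawing is `CC(=O)O[C:5]1=[CH:3][CH:7]=[CH:1][CH2:4][S:8]1>>CC(=O)O[C:5](/[CH:3]=[CH:7]\[CH:1]=[CH2:4])=[S:8]`. The step drawn here, read from left to right, is a six-electron ring opening of a 2H-thiopyran, in which the bond from sulfur to the saturated ring carbon breaks, to an open-chain thiocarbonyl compound with a cis middle double bond.

On the left a six-membered ring runs through S8, C5, C3, C7, C1 and C4. An acetoxy group sits on C5, double bonds join C5 to C3 and C7 to C1, and C4 is the saturated ring carbon bonded to S8. On the right the ring is open: S8-C4 breaks, S8-C5 rises to a double bond, C4-C1 rises to a double bond, C7-C3 rises to a double bond, C1-C7 drops to a single bond and C3-C5 drops to a single bond.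

The forecaster reasoned that a carbon-sulfur double bond would be weak against the bonds given up in the ring. It reasoned that the oxygen lone pair of the ester group could donate into that new bond and lower the barrier somewhat. Even so, the open form was expected to lie clearly above the ring. The forecaster concluded that an endergonic step should shift the transition state toward the product side. S8-C4 should then be well stretched at the saddle point, with the new carbon-sulfur double bond substantially developed. The stretch was expected to exceed that of a breaking carbon-carbon bond in the all-carbon version because of the larger sulfur atom. The barrier should lie above that of the oxygen analogue, and the transition state should be late.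

The calculation locates a saddle point with a single imaginary frequency of 338i cm-1, and the path runs in one stage. The bond that breaks is the place to begin. The optimised structures have S8-C4 at 1.83 Å at the reactant end of the path and S8-C4 at 2.53 Å at the transition state. The forecast of 2.45 Å for S8-C4 is 0.08 Å shorter than the calculated value and counts as a hit.

The remaining bonds can now be read at the saddle point. Bond orders are Wiberg bond orders in the IAO basis and charges are IAO charges, at B3LYP-D3(BJ)/def2-SVP. The structure there shows an S8-C4 bond order of 0.36 at the transition state and an S8-C5 bond order of 1.49. Along the chain come a C4-C1 bond order of 1.51 and a C7-C3 bond order of 1.44. The chain also carries a C1-C7 bond order of 1.36 and a C3-C5 bond order of 1.34. S8-C4 stands at 68% of its change in bond order. The blind forecast that the transition state would be late holds: the saddle point is late.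

The charges on the two atoms of the breaking bond come next. The calculation assigns 0.17 e on S8 at the reactant end of the path and -0.03 e on S8 at the transition state. The carbon partner carries -0.32 e on C4 at the reactant end of the path and -0.20 e on C4 at the transition state.

Energies remain. Energies are given in free energy (low modes after Grimme, 1 atm) at ωB97X-D/def2-TZVP//B3LYP-D3(BJ)/def2-SVP in the gas phase and a barrier is counted from the minimum at the reactant end of the path, unless something else is named. For the ring and the open chain, the calculation gives a 17.7 kcal/mol reaction energy in free energy (low modes after Grimme, 1 atm) between the minima at the two ends of the path at ωB97X-D/def2-TZVP//B3LYP-D3(BJ)/def2-SVP in the gas phase. Continuum media enter next. Going from the gas phase to the SMD (solvation model based on density) continuum model of toluene at B3LYP-D3(BJ)/def2-SVP, in electronic energy, moves the barrier, counted from the reactant at its lowest located minimum, by 0.6 kcal/mol: the two values count as about the same. Going from the gas phase to the SMD (solvation model based on density) continuum model of acetonitrile at B3LYP-D3(BJ)/def2-SVP, in electronic energy, lowers the barrier, counted from the reactant at its lowest located minimum, by 1.2 kcal/mol. For the climb itself, with the saddle point and the minima on both sides kept as optimised at B3LYP-D3(BJ)/def2-SVP, the barrier in free energy (low modes after Grimme, 1 atm) above the minimum at the reactant end of the path in the gas phase comes to 21.4 kcal/mol at B3LYP-D3(BJ)/def2-SVP, 26.0 kcal/mol at PBE0-D3(BJ)/def2-TZVP, 28.0 kcal/mol at ωB97M-V/def2-TZVP, 27.4 kcal/mol at ωB97X-D/def2-SVP and 27.6 kcal/mol at ωB97X-D/def2-TZVP. The blind forecast of 32.0 kcal/mol for the barrier in free energy (low modes after Grimme, 1 atm) above the minimum at the reactant end of the path at ωB97X-D/def2-TZVP//B3LYP-D3(BJ)/def2-SVP in the gas phase lies 4.4 kcal/mol over the calculated value.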